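Question: for the step `c1ccc([N-:8][N+:2]#[CH:3])cc1.CS[C:4]#[C:1]C>>CS[c:4]1[cH:3][n:2][n:8](-c2ccccc2)[c:1]1C`, how high is the barrier, and how far does that number differ from one level of theory to the next?

The bonds change in a ring of five atoms at the saddle point: C3, N2, N8, C1 and C4. Read off the drawing, the left-hand molecule supplies the chain of C3, N2 and N8. C3 carries a hydrogen, N2 carries the positive formal charge, and N8 carries the negative one and the phenyl ring. The right-hand molecule supplies C4 and C1, joined by a triple bond; C4 carries the methylthio group and C1 the methyl group. Two bonds form, C3-C4 and N8-C1, and each end of the chain meets one end of the triple bond. As drawn, from left to right, this step is a 1,3-dipolar cycloaddition of a nitrile imine to an alkyne.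

The saddle point and the minima on both sides were optimised at B3LYP-D3(BJ)/def2-SVP, and every other level here is a single point on those structures. Three questions stand open. How high is the barrier at the level of the optimisation? What does each other level give for this same saddle point? How far does each of those numbers stand from the first?

What follows is electronic energy at B3LYP-D3(BJ)/def2-SVP in the gas phase, with each barrier counted from the separated molecules, wherever nothing else is named. The step has a 4.5 kcal/mol barrier in electronic energy above the separated molecules at B3LYP-D3(BJ)/def2-SVP in the gas phase. The first single point keeps the basis set of the optimisation and gives a 12.3 kcal/mol barrier in electronic energy above the separated molecules at B3LYP/def2-SVP//B3LYP-D3(BJ)/def2-SVP in the gas phase. The second single point changes the basis set alone and gives a 2.7 kcal/mol barrier in electronic energy above the separated molecules at B3LYP-D3(BJ)/6-31G(d)//B3LYP-D3(BJ)/def2-SVP in the gas phase. Then come two levels that differ from the optimisation's level in both functional and basis set. The third single point gives a 6.0 kcal/mol barrier in electronic energy above the separated molecules at PBE0-D3(BJ)/def2-TZVP//B3LYP-D3(BJ)/def2-SVP in the gas phase. The fourth gives a 10.0 kcal/mol barrier in electronic energy above the separated molecules at ωB97X-D/def2-TZVP//B3LYP-D3(BJ)/def2-SVP in the gas phase.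

Now the reaction energies, in the same order of levels. The level of the optimisation gives a -105.1 kcal/mol reaction energy in electronic energy between the separate, relaxed molecules of the two sides at B3LYP-D3(BJ)/def2-SVP in the gas phase. The first single point gives a -96.2 kcal/mol reaction energy in electronic energy between the separate, relaxed molecules of the two sides at B3LYP/def2-SVP//B3LYP-D3(BJ)/def2-SVP in the gas phase. The second has a -107.0 kcal/mol reaction energy in electronic energy between the separate, relaxed molecules of the two sides at B3LYP-D3(BJ)/6-31G(d)//B3LYP-D3(BJ)/def2-SVP in the gas phase. The third has a -108.7 kcal/mol reaction energy in electronic energy between the separate, relaxed molecules of the two sides at PBE0-D3(BJ)/def2-TZVP//B3LYP-D3(BJ)/def2-SVP in the gas phase. The fourth comes to a -106.3 kcal/mol reaction energy in electronic energy between the separate, relaxed molecules of the two sides at ωB97X-D/def2-TZVP//B3LYP-D3(BJ)/def2-SVP in the gas phase.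

That leaves the last question, and each barrier is now set against the one from the optimisation's level. For the first single point, going from B3LYP-D3(BJ)/def2-SVP to B3LYP/def2-SVP//B3LYP-D3(BJ)/def2-SVP, in electronic energy in the gas phase, raises the barrier, counted from the separated molecules, by 7.8 kcal/mol. For the second, going from B3LYP-D3(BJ)/def2-SVP to B3LYP-D3(BJ)/6-31G(d)//B3LYP-D3(BJ)/def2-SVP, in electronic energy in the gas phase, lowers the barrier, counted from the separated molecules, by 1.8 kcal/mol. For the third, going from B3LYP-D3(BJ)/def2-SVP to PBE0-D3(BJ)/def2-TZVP//B3LYP-D3(BJ)/def2-SVP, in electronic energy in the gas phase, raises the barrier, counted from the separated molecules, by 1.5 kcal/mol. For the fourth, going from B3LYP-D3(BJ)/def2-SVP to ωB97X-D/def2-TZVP//B3LYP-D3(BJ)/def2-SVP, in electronic energy in the gas phase, raises the barrier, counted from the separated molecules, by 5.5 kcal/mol.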